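`O=[C:9]1[CH:1]=[C:2](Cl)[C@@H:6]1C(F)F`

Look at the ring atoms and what each one carries. C2 bears a chlorine, C6 bears a hydrogen and a difluoromethyl group, C1 bears a hydrogen, and C9 carries the carbonyl oxygen. Here is the step as drawn: `O=[C:9]1[CH:1]=[C:2](Cl)[C@@H:6]1C(F)F>>O=[C:9]=[CH:1]/[C:2](Cl)=[CH:6]\C(F)F`. The step drawn here, read from left to right, is an electrocyclic ring opening of a cyclobutenone to a vinylketene.

What exactly is the reactant? You have a four-membered ring of carbons, closed in the order C9, C1, C2, C6 and back to C9. C1 and C2 share the one carbon-carbon double bond of the ring, and the other three ring bonds are single. C9 is the ketone carbon, bonded to C1 on one side and to C6 on the other. C6 is the one saturated ring carbon and a stereocentre, drawn with a set configuration, and its difluoromethyl group stands outside the ring. The chlorine sits on C2, a carbon of the ring double bond and the neighbour of C6.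

Which bonds change? Four of them, all in the ring. One bond breaks, C9-C6, and the ring opens there. No two atoms that were apart become bonded. C9-C1 rises to a double bond, C2-C6 rises to a double bond, and C1-C2 drops to a single bond.

What do you have on the right? An open chain with a ketene end: C9 now holds two double bonds, one to oxygen and one to C1, and C6 bears its hydrogen and the difluoromethyl group on a new double bond to C2, its stereocentre gone.

Barriers from the reactant at its lowest located minimum, in electronic energy, in the gas phase, on geometries optimised at B3LYP-D3(BJ)/def2-SVP.

This step's barrier reads 24.4 kcal/mol at B3LYP-D3(BJ)/def2-SVP and 22.6 kcal/mol at B3LYP-D3(BJ)/def2-TZVP, a move by -1.8 kcal/mol.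

The class's own record, 578 steps computed alike: a median move of -1.3 kcal/mol, eight of ten from -2.1 kcal/mol to -0.7 kcal/mol: this step lies inside that span.

The barrier at B3LYP-D3(BJ)/def2-SVP with the class's median added came within 0.8 kcal/mol of the barrier at B3LYP-D3(BJ)/def2-TZVP in eight of ten or more of these steps: allow for as much on a next step of the class.

On this step itself 24.4 kcal/mol with the median added gives 23.1 kcal/mol, 0.5 kcal/mol from the 22.6 kcal/mol at B3LYP-D3(BJ)/def2-TZVP: within that allowance.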